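`COc1cc[c:7]([C:2](=[O:5])[NH:6][c:3]2c(-c3ccccc3)nc(-c3ccccc3)[s:4]2)[cH:1]c1`

The molecule holds four rings, and the answer starts with how they are joined. A benzene ring carries a methoxy group opposite C7, and C7 is bonded to the carbonyl carbon C2, which bears O5. C2 is bonded to N6, and N6 carries H6 and the ring carbon C3. C3 belongs to a five-membered thiazole ring, where it is bonded to S4 and to a ring carbon bearing a phenyl group; a second phenyl group sits on the ring carbon between the ring nitrogen and S4. The drawing is `COc1cc[c:7]([C:2](=[O:5])[NH:6][c:3]2c(-c3ccccc3)nc(-c3ccccc3)[s:4]2)[cH:1]c1`. The moving part is C2-N6, with the carbonyl group and the methoxyphenyl ring on one end and H6 and the thiazole ring on the other. No bond forms or breaks: this is a rotation about the bond from carbon to nitrogen of an N-aryl amide. Before the turn H6 stands on the side of O5, and after the turn C3 does. Both energies and geometries were produced by a neural network potential named OrbMol v2.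

Working from the drawing alone, the forecaster took the start for the unusual cis-like amide, with the thiazole and the methoxyphenyl group crowded face to face, took the end for the ordinary arrangement, and judged that the motion ran downhill. Three things seemed to favour the end: the usual preference of a secondary amide, relief of the crowding between the two aryl groups, made worse by the phenyl on the ring carbon next to C3, and a stabilising contact between S4 and O5 while the thiazole stayed nearly coplanar with the amide. Together these pointed, in the forecaster's view, to a clear drop in energy from start to end. The barrier, the forecaster reasoned, required breaking the donation of the nitrogen lone pair into the carbonyl. That donation already looked weakened, as the electron-rich thiazole competed for the lone pair, although the methoxy-bearing ring also fed the carbonyl and lessened its demand. The forecaster first estimated the rotation from the stable form and then took off the energy of the higher start. At the saddle point, the forecaster pictured C2-N6 losing its partial double bond and N6 pyramidalising, with the axis lengthening.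

What does the turn cost? Numbers mean gas-phase electronic energy, measured from the first minimum, unless said otherwise. The turn meets a barrier of 12.2 kcal/mol in electronic energy and a free energy barrier of 12.2 kcal/mol at 298 K (low modes after Grimme). One starting conformer underlies the barrier. The guess for the barrier in electronic energy, 12.0 kcal/mol, ended up 0.2 kcal/mol too low. Where does the end lie against the start? The second minimum sits 3.5 kcal/mol below the first in electronic energy. In free energy at 298 K the end lies at -3.5 kcal/mol against the start. The guess of -5.5 kcal/mol for the end minus the start in electronic energy came out 2.0 kcal/mol too low. The profile also carries 15.7 kcal/mol in electronic energy for the reverse step. The potential was fitted to ωB97M-V in def2-TZVPD.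

What happens at the axis? C2-N6 is 1.46 Å at the saddle, against 1.38 Å before the turn and 1.37 Å after the turn. The guess of 1.44 Å for the axis at the transition state was 0.02 Å too short. How does the nitrogen respond? At the saddle point the angle sum at N6 comes to about 335°; it is 358° before the turn and 360° after the turn. At the transition state both groups on N6 lean toward O5, one on each face of the carbonyl plane. The dihedral angle O5-C2-N6-H6 reads 67° at the saddle, against about 0° before the turn and about 180° after the turn. At the transition state the dihedral angle O5-C2-N6-C3 comes to -58°; it is about -160° before the turn and about 0° after the turn. What do the rings do during the turn? At the saddle point the tilt about C7-C2, counted from flat, comes to about 0°; it is about 30° before the turn and about 5° after the turn. The tilt about N6-C3, counted from flat, goes from about 55° before the turn to about 45° at the transition state and to about 5° after the turn. The group joined through N6-C3 turns as well. A last remark closes the answer. Only one of the two ways over the top was computed.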